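`N/[CH:1]=[CH:5]\[N:3](N)[CH:9]=O`

Two bonds carry this step: C9-C1 forms and N3-C9 breaks. In the reactant `N/[CH:1]=[CH:5]\[N:3](N)[CH:9]=O` the formyl carbon C9 is attached to N3, which also bears an amino group and is joined to C5; C5 in turn is doubly bonded to C1, the carbon that holds the other amino group. In the product `N[CH:1]([CH:9]=O)/[CH:5]=[N:3]\N` the formyl group stands on C1. Along with this transfer, N3-C5 rises to a double bond, and C5-C1 drops to a single bond. The formyl group thus passes from one end of the three-atom unit N3, C5, C1 to the other, and at the saddle point the reacting atoms C9, N3, C5 and C1 form a ring of four atoms.

The saddle point and the minima on either side of it were optimised at B3LYP-D3(BJ)/def2-SVP; every other level discussed below is a single point on those geometries. Two questions are open. How high is the barrier to this formyl shift? And how much does the answer depend on the level at which the energy is evaluated?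

A convention comes before any figure: energies are given in electronic energy at B3LYP-D3(BJ)/def2-SVP in the gas phase, unless something else is named, and a barrier is counted from the minimum at the reactant end of the path. For the formyl shift the calculation finds a 64.0 kcal/mol barrier in electronic energy above the minimum at the reactant end of the path at B3LYP-D3(BJ)/def2-SVP in the gas phase. The product side of the path is described by a reaction energy in electronic energy between the minima at the two ends of the path at B3LYP-D3(BJ)/def2-SVP in the gas phase that comes to 16.3 kcal/mol.

The nearest variant in name is the same level with its dispersion term left out, which yields a 65.4 kcal/mol barrier in electronic energy above the minimum at the reactant end of the path at B3LYP/def2-SVP//B3LYP-D3(BJ)/def2-SVP in the gas phase. Stated as a contribution, at B3LYP-D3(BJ)/def2-SVP, in electronic energy, the D3(BJ) dispersion term lowers the barrier, counted from the minimum at the reactant end of the path, by 1.5 kcal/mol. The matching value for the step as a whole is a reaction energy in electronic energy between the minima at the two ends of the path at B3LYP/def2-SVP//B3LYP-D3(BJ)/def2-SVP in the gas phase that comes to 17.5 kcal/mol.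

The two remaining levels share the triple-zeta basis set. The one taken up next returns a 67.6 kcal/mol barrier in electronic energy above the minimum at the reactant end of the path at M06-2X/def2-TZVP//B3LYP-D3(BJ)/def2-SVP in the gas phase. As a shift, set against B3LYP-D3(BJ)/def2-SVP, M06-2X/def2-TZVP//B3LYP-D3(BJ)/def2-SVP raises the barrier, counted from the minimum at the reactant end of the path, by 3.6 kcal/mol, both in electronic energy in the gas phase. Here the step has a reaction energy in electronic energy between the minima at the two ends of the path at M06-2X/def2-TZVP//B3LYP-D3(BJ)/def2-SVP in the gas phase that comes to 14.5 kcal/mol.

The remaining level assigns the step a 67.0 kcal/mol barrier in electronic energy above the minimum at the reactant end of the path at ωB97M-V/def2-TZVP//B3LYP-D3(BJ)/def2-SVP in the gas phase, and with it comes a reaction energy in electronic energy between the minima at the two ends of the path at ωB97M-V/def2-TZVP//B3LYP-D3(BJ)/def2-SVP in the gas phase that comes to 13.2 kcal/mol. For the barrier, set against B3LYP-D3(BJ)/def2-SVP, ωB97M-V/def2-TZVP//B3LYP-D3(BJ)/def2-SVP raises the barrier, counted from the minimum at the reactant end of the path, by 3.1 kcal/mol, both in electronic energy in the gas phase.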